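`COc1ccc(/[CH:1]=[CH:8]/[CH2:9][S:5][C:2]#[N:3])cc1`

N3-C1 has to form and S5-C9 has to break in the reaction as drawn, `COc1ccc(/[CH:1]=[CH:8]/[CH2:9][S:5][C:2]#[N:3])cc1>>COc1ccc([C@H:1]([CH:8]=[CH2:9])[N:3]=[C:2]=[S:5])cc1`. The step drawn here, read from left to right, is a [3,3]-sigmatropic rearrangement of an allylic cyanate or thiocyanate to an isocyanate or isothiocyanate.

The starting material, `COc1ccc(/[CH:1]=[CH:8]/[CH2:9][S:5][C:2]#[N:3])cc1`, is best read from its aromatic end. A benzene ring carries a methoxy group on one carbon and, para to it, the alkene carbon C1. C1 bears that ring, one hydrogen and a double bond to C8, and the alkene is drawn trans. C8 bears one hydrogen and is joined to the methylene carbon C9. C9 bears two hydrogens and S5. S5 has one single bond to C9 and another to C2, and C2 holds N3 by a triple bond, making C2 and N3 the cyano group on sulfur.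

N3 and C1 stand at the two ends of a chain of six atoms: N3, C2, S5, C9, C8, C1. At the saddle point these reacting atoms form a ring of six atoms. S5-C9 breaks and N3-C1 forms. Four further bonds change order. C9-C8 rises to a double bond and C8-C1 drops to a single bond. C2-S5 rises to a double bond and N3-C2 drops to a double bond. No hydrogen moves.

In the product, `[CH2:9]=[CH:8][C@H:1]([N:3]=[C:2]=[S:5])c1ccc(OC)cc1`, C1 bears the aromatic ring, one hydrogen, the new vinyl group and N3, and it is a stereocentre, drawn with one configuration. S5 is now a terminal atom, bonded to C2 alone, in the new isothiocyanate group.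

Electronic energies in the gas phase, barriers from the reactant at its lowest located minimum; both levels on geometries from B3LYP-D3(BJ)/def2-SVP. 16.7 kcal/mol at B3LYP-D3(BJ)/def2-SVP, 17.2 kcal/mol at B3LYP-D3(BJ)/def2-TZVP: this step's barrier moves by +0.5 kcal/mol between the two. Its class, 165 steps computed alike, has a median of -2.1 kcal/mol for that change, with eight of ten from -2.6 kcal/mol to -0.8 kcal/mol: this step lies over the upper end of that span. Add the class's median to a barrier at B3LYP-D3(BJ)/def2-SVP: in eight of ten or more of these steps the sum lay within 1.3 kcal/mol of the barrier at B3LYP-D3(BJ)/def2-TZVP; on a next step of the class allow for as much. This step's own sum, 14.6 kcal/mol, misses its barrier at B3LYP-D3(BJ)/def2-TZVP by 2.6 kcal/mol: more than the allowance; with nothing added the two barriers lie 0.5 kcal/mol apart; this step is itself among the 165 steps counted. With the geometries unchanged, a better level, ωB97M-V/def2-TZVP, gives this step a barrier of 25.1 kcal/mol.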